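`C[N+:2]([B-:1](F)(F)[CH2:8][C:5](c1ccccc1F)=[CH2:3])=[CH2:4]>>C[N:2]([B:1](F)F)[CH2:4][CH2:3][C:5](c1ccccc1F)=[CH2:8]`

`C[N+:2]([B-:1](F)(F)[CH2:8][C:5](c1cccc(C#N)c1)=[CH2:3])=[CH2:4]>>C[N:2]([B:1](F)F)[CH2:4][CH2:3][C:5](c1cccc(C#N)c1)=[CH2:8]`

One class holds both reactions shown: taken from left to right as drawn, either one is a transfer of the allyl group from boron to the imine carbon within the adduct of an allylborane with an imine, over a ring of six, giving an aminoborane.

The single change between the two reactions is the group on C5: 2-fluorophenyl in the 2-fluorophenyl member, 3-cyanophenyl in the 3-cyanophenyl member. The left-hand side of each reaction is one molecule carrying two opposite formal charges, a negative one on B1 and a positive one on N2. B1 bears two fluorines and the methylene carbon C8, and it is attached to N2. N2 bears a methyl group and is double-bonded to the methylene carbon C4. C8 is joined to C5, which is double-bonded to the terminal methylene carbon C3. In both reactions the right-hand side has the new C3-C4 bond, and the C8-B1 bond is lost. C3-C5 drops to a single bond, C5-C8 rises to a double bond, and N2-C4 drops to a single bond. The right-hand side is one uncharged molecule in which a chain runs from N2 through C4 and C3 to C5, and C8 is now the terminal methylene carbon. On each side the changed group is bonded directly to C5, an atom whose bonds change, and C5 is next to C3 and C8. Within the group, the fluorine stands on the ring carbon next to the one bonded to C5; the cyano group stands two ring bonds away from that carbon.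

Only the kind of energy changes; level and medium stay B3LYP-D3(BJ)/def2-SVP and the gas phase; one definition serves both members: right-hand side less left-hand side, taken between the reactant and the product, each at its lowest located minimum; a difference of 1.0 kcal/mol or less is too close to call; above that, the lower reaction energy is the more negative or less positive one; the same structures, optimised at B3LYP-D3(BJ)/def2-SVP, are used for both kinds of energy, and the harmonic frequencies come from that level; in the free energies the temperature is 298.15 K and each molecule is an ideal gas at 1 atm. In electronic energy, -25.1 kcal/mol is computed as the reaction energy of the 2-fluorophenyl member, -24.0 kcal/mol as that of the 3-cyanophenyl member: a difference of 1.1 kcal/mol, and the 2-fluorophenyl member lies lower. In free energy the reaction energy of the 2-fluorophenyl member is -23.2 kcal/mol and that of the 3-cyanophenyl member -22.4 kcal/mol: a difference of 0.8 kcal/mol, too close to call. The difference, the 3-cyanophenyl member's reaction energy less the 2-fluorophenyl member's, is what a formal exchange would cost or give: the 3-cyanophenyl member's reaction forwards together with the 2-fluorophenyl member's backwards. On going from electronic energy to free energy the reaction energy of the 2-fluorophenyl member shifts by +1.9 kcal/mol, the one of the 3-cyanophenyl member by +1.6 kcal/mol; the difference was +1.1 kcal/mol and becomes +0.8 kcal/mol: a change of 0.3 kcal/mol. For 182 counted pairs from 134 reactions of the class, the median shift of a reaction energy is 1.7 kcal/mol in size, the median change of a difference 0.5 kcal/mol; eight in ten differences change by 0.9 kcal/mol or less; 102 pairs can be ranked in electronic energy, and in free energy the ranking is unchanged in 87, reversed in none and lost, as too close, in 15; the pairs counted for the class include this pair. On a further pair from this class, take the difference as it stands in electronic energy and use that value in free energy: eight pairs out of ten stay within 0.9 kcal/mol; the ranking is kept in 87 of 102 ranked pairs; a difference changes by 0.5 kcal/mol in the median, a reaction energy on its own shifts by 1.7 kcal/mol: at least twice as much; agreement between the two settings is counted; the accuracy of the harmonic treatment is a separate matter. This pair's own difference changes by 0.3 kcal/mol between the two settings, within the rule's 0.9 kcal/mol; the 2-fluorophenyl member lies lower in electronic energy, while in free energy no lower member can be named.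

How often such an estimate holds was counted on some computed cases of the class; for further cases it may hold less often.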